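Let us read what is on the board as drawn: `CO/[CH:5]=[CH:2]/[CH:9]=[CH2:8].COC(=O)C[CH:1]=[O:6]>>COC(=O)C[C@@H:1]1[C@@H:5](OC)[CH:2]=[CH:9][CH2:8][O:6]1`. The methoxy group sits on C5, at one end of the diene, and C8 at the other end is a methylene. C1 is the aldehyde carbon, double-bonded to O6, and it carries a methylene joined to the ester group.

As drawn, from left to right, this step is a hetero-Diels-Alder reaction of a diene with a heterodienophile.

Two bonds form, C5-C1 and C8-O6, and they close a ring of six atoms. In that ring C2-C9 rises to a double bond, while C1-O6, C5-C2 and C8-C9 drop to single bonds.

What should we look for from the structures alone? The forecaster reasoned that the methoxy group would enrich the diene, but mistook C5 for its nucleophilic end, which is in fact the far carbon, C8. From that mistaken premise it reasoned that the supposed match of C5 with the electrophilic C1 should lower the barrier against an unactivated pair. The forecaster argued that an aldehyde carbonyl would still be harder to engage than an all-carbon partner, because its carbon-oxygen pi bond is strong. For the overall energy, two pi bonds turning into two sigma bonds should pay, but the forecaster reasoned that losing a carbon-oxygen pi bond would shrink the gain. It also expected a cost from the lost conjugation of the methoxy-diene.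

Now we need a convention for the climb. Here the level is ωB97M-V/def2-TZVP//B3LYP-D3(BJ)/def2-SVP in the gas phase, energies are told in electronic energy and a barrier is measured from the separated molecules, save where something else is named.

The calculation finds a 26.9 kcal/mol barrier at ωB97M-V/def2-TZVP//B3LYP-D3(BJ)/def2-SVP in the gas phase, in electronic energy, above the separated molecules. The blind forecast of 23.0 kcal/mol for the barrier in electronic energy above the separated molecules at ωB97M-V/def2-TZVP//B3LYP-D3(BJ)/def2-SVP in the gas phase lies 3.9 kcal/mol under the calculated value.

Let us walk through the kinds of energy, keeping the same zero. Next on the board comes a 29.4 kcal/mol barrier at ωB97M-V/def2-TZVP//B3LYP-D3(BJ)/def2-SVP in the gas phase, in electronic energy with zero-point energy, above the separated molecules. Enthalpy gives a 28.2 kcal/mol barrier at ωB97M-V/def2-TZVP//B3LYP-D3(BJ)/def2-SVP in the gas phase, in enthalpy, above the separated molecules. Free energy brings a 43.8 kcal/mol barrier at ωB97M-V/def2-TZVP//B3LYP-D3(BJ)/def2-SVP in the gas phase, in free energy (harmonic, 1 atm), above the separated molecules. The treatment of the low modes gives a 44.1 kcal/mol barrier at ωB97M-V/def2-TZVP//B3LYP-D3(BJ)/def2-SVP in the gas phase, in free energy (low modes after Grimme, 1 atm), above the separated molecules.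

A free energy for dissolved molecules refers to a standard state of unit molar concentration, and a standard pressure plays no part in it. On that standard state we write a 42.0 kcal/mol barrier at ωB97M-V/def2-TZVP//B3LYP-D3(BJ)/def2-SVP in the gas phase, in free energy (harmonic, 1 M), above the separated molecules. With the low modes treated after Grimme, we write a 42.2 kcal/mol barrier at ωB97M-V/def2-TZVP//B3LYP-D3(BJ)/def2-SVP in the gas phase, in free energy (low modes after Grimme, 1 M), above the separated molecules.

Until now every count has begun at the separated molecules. The other starting point is the complex of the two partners, at the reactant end of the path. From there the calculation has a 29.1 kcal/mol barrier at ωB97M-V/def2-TZVP//B3LYP-D3(BJ)/def2-SVP in the gas phase, in electronic energy, above the complex of the two partners. The same zero carries a 32.7 kcal/mol barrier at ωB97M-V/def2-TZVP//B3LYP-D3(BJ)/def2-SVP in the gas phase, in free energy (low modes after Grimme, 1 atm), above the complex of the two partners. Counted from the complex of the two partners the barrier in electronic energy at B3LYP-D3(BJ)/def2-SVP in the gas phase is 5.2 kcal/mol higher than counted from the separated molecules. One caution: in a basis of this size each partner borrows the other's basis functions once the two are close, which lowers the complex and the transition state by a few kcal/mol against the separated molecules (basis-set superposition).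

Where does the step lead? The path ends with a -15.1 kcal/mol reaction energy at ωB97M-V/def2-TZVP//B3LYP-D3(BJ)/def2-SVP in the gas phase, in electronic energy, between the minima at the two ends of the path. It also has a -11.6 kcal/mol reaction energy at B3LYP-D3(BJ)/def2-SVP in the gas phase, in electronic energy, between the minima at the two ends of the path. The separated molecules give a -24.1 kcal/mol reaction energy at ωB97M-V/def2-TZVP//B3LYP-D3(BJ)/def2-SVP in the gas phase, in electronic energy, between the separate, relaxed molecules of the two sides. The blind forecast of -17.0 kcal/mol for the reaction energy in electronic energy between the separate, relaxed molecules of the two sides at ωB97M-V/def2-TZVP//B3LYP-D3(BJ)/def2-SVP in the gas phase lies 7.1 kcal/mol over the calculated value.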